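`FC(F)(F)C[C:6](CC(F)(F)F)=[S:2].C[C:9](=[O:5])[O:7][OH:4]`

How high is the barrier of this step, and what value does it take in each kind of energy and from each starting point?

At C6 of the thiocarbonyl partner sit the doubly bonded sulfur S2 and two methylene groups, each capped by a trifluoromethyl group. In the peracid, O4 bears H4 and is joined to O7, and O7 stands on C9, which also holds the carbonyl oxygen O5 and a methyl group. The step as drawn is `FC(F)(F)C[C:6](CC(F)(F)F)=[S:2].C[C:9](=[O:5])[O:7][OH:4]>>FC(F)(F)C[C:6](CC(F)(F)F)=[S:2]=[O:4].C[C:9]([OH:5])=[O:7]`. The step drawn here, read from left to right, is an oxidation of a thiocarbonyl compound at sulfur to a sulfine (a thiocarbonyl oxide) by a peracid. S2-O4 forms and O4-O7 breaks. O4-H4 breaks and H4-O5 forms, so the hydrogen passes from one oxygen to the other within the peracid fragment. On the acid side, O7-C9 rises to a double bond and C9-O5 drops to a single bond.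

From the structures one would expect S2 to act as the nucleophile toward an electrophilic oxygen donor with a weak oxygen-oxygen bond. The forecaster reasoned that the two trifluoromethyl groups would pull electron density through the methylene groups and make the sulfur a weaker nucleophile. The forecaster judged that the barrier should be moderately above that of a plain alkyl case and stay easy to pass. The forecaster argued that a strong sulfur-oxygen bond and a stable carboxylic acid should more than repay the weak oxygen-oxygen bond. The electron-poor substituents should trim that driving force a little, yet the step should remain strongly downhill.

For the energies that come next, unless something else is named, barriers are counted from the separated molecules and given in electronic energy, in the gas phase, at ωB97M-V/def2-TZVP//B3LYP-D3(BJ)/def2-SVP. The calculation gives a 20.1 kcal/mol barrier at ωB97M-V/def2-TZVP//B3LYP-D3(BJ)/def2-SVP in the gas phase, in electronic energy, above the separated molecules. The blind forecast of 13.0 kcal/mol for the barrier in electronic energy above the separated molecules at ωB97M-V/def2-TZVP//B3LYP-D3(BJ)/def2-SVP in the gas phase proved 7.1 kcal/mol too low.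

The first correction is zero-point energy. Zero-point energy is the vibrational energy that a molecule retains even in its lowest state. With that term included, the step has a 19.3 kcal/mol barrier at ωB97M-V/def2-TZVP//B3LYP-D3(BJ)/def2-SVP in the gas phase, in electronic energy with zero-point energy, above the separated molecules. Enthalpy gives a 19.6 kcal/mol barrier at ωB97M-V/def2-TZVP//B3LYP-D3(BJ)/def2-SVP in the gas phase, in enthalpy, above the separated molecules. Free energy brings a 27.8 kcal/mol barrier at ωB97M-V/def2-TZVP//B3LYP-D3(BJ)/def2-SVP in the gas phase, in free energy (harmonic, 1 atm), above the separated molecules. The treatment of low modes brings a 30.8 kcal/mol barrier at ωB97M-V/def2-TZVP//B3LYP-D3(BJ)/def2-SVP in the gas phase, in free energy (low modes after Grimme, 1 atm), above the separated molecules. The standard state comes next, with a 28.9 kcal/mol barrier at ωB97M-V/def2-TZVP//B3LYP-D3(BJ)/def2-SVP in the gas phase, in free energy (low modes after Grimme, 1 M), above the separated molecules.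

So far every barrier has been counted from the separated molecules. The other zero is the complex of the two partners, and from it the step has a 25.6 kcal/mol barrier at ωB97M-V/def2-TZVP//B3LYP-D3(BJ)/def2-SVP in the gas phase, in electronic energy, above the complex of the two partners. The same complex as zero yields a 23.8 kcal/mol barrier at ωB97M-V/def2-TZVP//B3LYP-D3(BJ)/def2-SVP in the gas phase, in free energy (low modes after Grimme, 1 M), above the complex of the two partners.

That leaves where the step leads. The path ends with a -57.0 kcal/mol reaction energy at ωB97M-V/def2-TZVP//B3LYP-D3(BJ)/def2-SVP in the gas phase, in electronic energy, between the minima at the two ends of the path. The same minima show a -46.7 kcal/mol reaction energy at B3LYP-D3(BJ)/def2-SVP in the gas phase, in electronic energy, between the minima at the two ends of the path. The separated molecules show a -52.2 kcal/mol reaction energy at ωB97M-V/def2-TZVP//B3LYP-D3(BJ)/def2-SVP in the gas phase, in electronic energy, between the separate, relaxed molecules of the two sides. The blind forecast of -52.0 kcal/mol for the reaction energy in electronic energy between the separate, relaxed molecules of the two sides at ωB97M-V/def2-TZVP//B3LYP-D3(BJ)/def2-SVP in the gas phase proved 0.2 kcal/mol too high, which counts as a hit.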